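Frontier orbital energies open the reading of the reaction `[CH:3]#[N+:6][S-:2].CC(C)N(C)[C:8]#[N:1]>>CC(C)N(C)[c:8]1[s:2][n:6][cH:3][n:1]1`. Partner A is `[CH:3]#[N+:6][S-:2]`, which bears S2, C3 and N6, and partner B is `CC(C)N(C)[C:8]#[N:1]`, which bears N1 and C8. Partner A has the HOMO of partner A at -6.3 eV at B3LYP-D3(BJ)/def2-SVP and the LUMO of partner A at -0.7 eV at B3LYP-D3(BJ)/def2-SVP. Partner B has the HOMO of partner B at -6.5 eV at B3LYP-D3(BJ)/def2-SVP and the LUMO of partner B at 0.9 eV at B3LYP-D3(BJ)/def2-SVP. Two pairings of an occupied with an empty orbital are open to the partners; which of them is the closer one? The gap from the HOMO of partner A to the LUMO of partner B at B3LYP-D3(BJ)/def2-SVP, 7.2 eV, is larger than the gap from the HOMO of partner B to the LUMO of partner A at B3LYP-D3(BJ)/def2-SVP, 5.9 eV.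

The step drawn here, read from left to right, is a 1,3-dipolar cycloaddition of a nitrile sulfide to a nitrile.

The product is drawn as a five-membered ring of two carbons, two nitrogens and one sulfur. Two bonds form, C3-N1 and S2-C8, and none breaks. C3 carries a hydrogen, whereas C8 carries the amino nitrogen with its methyl and isopropyl groups. Do the two new bonds grow at one pace, and if they do not, which has come further at the saddle point?

The optimised saddle point has C3-N1 at 1.91 Å and S2-C8 at 3.09 Å at the transition state. In the finished ring the same two bonds appear as C3-N1 measuring 1.36 Å at the product end of the path and S2-C8 measuring 1.77 Å. Charges are IAO charges and bond orders are Wiberg bond orders in the IAO basis, at B3LYP-D3(BJ)/def2-SVP. Bond orders carry the comparison further: the bond order of C3-N1 at the transition state, 0.40, is larger than that of S2-C8, 0.12. C3-N1 has covered 30% of the way to its product bond order at the transition state, and S2-C8 has covered 11% of the way to its product bond order. Along the path S2-C8 lags behind C3-N1. The saddle point is early, and the path runs in one stage. The motion that crosses the saddle point has a single imaginary frequency of 395i cm-1, and of the stretching of the two forming bonds in the imaginary mode, C3-N1 makes up 85%. Which partner gives up electrons on the way to this point? Partner B has given up 0.17 e of charge at the transition state.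

For the energies that come next, energies are given in free energy (harmonic, 1 M) at ωB97M-V/def2-TZVP//B3LYP-D3(BJ)/def2-SVP in the gas phase, unless something else is named, and a barrier is counted from the complex of the two partners. What does it cost to bend each partner into its shape at the saddle point? The electronic distortion energy of partner A at B3LYP-D3(BJ)/def2-SVP in the gas phase, 15.2 kcal/mol, is larger than that of partner B, 2.3 kcal/mol. Against that cost stands an electronic interaction energy of -15.5 kcal/mol between the two distorted partners at the transition state at B3LYP-D3(BJ)/def2-SVP in the gas phase. The 15.2 kcal/mol of electronic energy to distort partner A, the 2.3 kcal/mol of electronic energy to distort partner B and the electronic interaction energy of -15.5 kcal/mol between them add up to the barrier of 2.0 kcal/mol in electronic energy above the separated molecules at B3LYP-D3(BJ)/def2-SVP in the gas phase. How high is the step, and where does it end? The climb comes out as a barrier in free energy (harmonic, 1 M) above the complex of the two partners at ωB97M-V/def2-TZVP//B3LYP-D3(BJ)/def2-SVP in the gas phase that comes to 17.3 kcal/mol. The path ends with a -50.0 kcal/mol reaction energy in free energy (harmonic, 1 M) between the minima at the two ends of the path at ωB97M-V/def2-TZVP//B3LYP-D3(BJ)/def2-SVP in the gas phase.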